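Which bonds have to be made, and which have to be broken, in `COC(=O)[c:3]1[n:7][n:10][cH:9][n:1][n:5]1.C1CC1[C:11]#[CH:4]>>COC(=O)[C@@:3]12[N:7]=[N:10][C@@H:9]([N:1]=[N:5]1)[CH:4]=[C:11]2C1CC1`?

The step drawn here, read from left to right, is a Diels-Alder reaction of an azine with an alkyne.

Two bonds form, C3-C11 and C9-C4, each between a ring carbon of the azine and a carbon of the alkyne. Nothing is cut outright: every other change is a change of bond order.

What are the two molecules on the left? The azine is a ring of six atoms, four nitrogens and two carbons. The nitrogens stand in adjacent pairs, N7 beside N10 and N5 beside N1, and the carbons C3 and C9 lie across the ring from each other. The alkyne is terminal, with its triple bond between C11 and C4.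

What sits at the reacting atoms? C3 carries a methyl ester group and C11 a cyclopropyl group, and the new bond C3-C11 joins these two substituted carbons. C9 and C4 each carry a hydrogen, and the new bond C9-C4 joins those two.

What becomes of the bonds in the azine ring and the alkyne? C3-N5, C3-N7, N1-C9 and N10-C9 each drop to a single bond. N5-N1 and N7-N10 each rise to a double bond. C11-C4 drops to a double bond.

What stands on the right? The product is one bicyclic molecule with C3 and C9 as bridgeheads, spanned by three two-atom bridges: N7 and N10, N5 and N1, C11 and C4.

A single level serves throughout, B3LYP-D3(BJ)/def2-SVP in the gas phase, for geometries and harmonic frequencies too; the class is one in which two molecules become one; each reaction energy is the difference between the separate, relaxed molecules of the two sides: what the product side has, less what the reactant side has. In electronic energy the reaction energy is -42.9 kcal/mol, with zero-point energy -39.6 kcal/mol: this step's correction comes to +3.3 kcal/mol. Every vibration keeps some energy even at absolute zero, its zero-point energy, and the correction is the change of that energy; one molecule made from two has more vibrations than the two had together. Class aside, over 30,156 computed steps in which two molecules become one, none larger than 28 non-hydrogen atoms, +4.5 kcal/mol is the median correction, and from +3.4 kcal/mol to +5.6 kcal/mol lie four in five; for a similar step of a class not counted here the rule by the count of molecules says: add 4.5 kcal/mol to its electronic reaction energy; margin 1.1 kcal/mol. That margin comes from the classes counted, most of them cycloadditions, and holds less often outside them. For the 182 steps counted in this class alone the correction has a median of +3.5 kcal/mol and spans +3.0 kcal/mol to +3.9 kcal/mol in four cases of five; this step lies inside that range. Knowing the class sharpens the estimate: add 3.5 kcal/mol to the electronic reaction energy of a further step to reach the one with zero-point energy, margin 0.5 kcal/mol (how far that range reaches from its median: at least four in five of the counted steps stay within that margin); the two margins come from how far the corrections scatter; the error of the level itself is in neither. Worked on this step, the rule by the count of molecules gives -38.4 kcal/mol; the calculation has -39.6 kcal/mol; the two lie 1.2 kcal/mol apart, outside the count's margin of 1.1 kcal/mol. With the class's median instead, -42.9 kcal/mol plus 3.5 kcal/mol makes -39.4 kcal/mol, 0.2 kcal/mol away from the computed -39.6 kcal/mol, inside the class's margin of 0.5 kcal/mol; here the class's rule comes nearer.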